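Note to self, worked straight from the drawing. Start with what sits on or next to the reacting atoms in `CS[C:8]1=[CH:2][C@H:11]2[C:4](C(F)(F)F)=[CH:1][C@@H:10]1[C:7](=O)[O:3]2>>O=[C:7]=[O:3].CS[c:8]1[cH:10][cH:1][c:4](C(F)(F)F)[cH:11][cH:2]1`. C10 and C11 are the two bridgeheads of the bicycle, each with one hydrogen and each with one bond that has to go. C10 holds the carbonyl carbon C7, and C11 holds the ring oxygen O3. Directly next to C10 stands C8, which carries the methylthio group, its sulfur bound to C8 and to a methyl carbon. Directly next to C11 stands C4, which carries the trifluoromethyl group. So each breaking bond has one substituted neighbour: the sulfur group on the C10 side, the fluorinated group on the C11 side. The other neighbours are plain: C1 on C10 and C2 on C11 each carry one hydrogen. C8 is doubly bonded to C2, and C4 is doubly bonded to C1, so each of these alkene bridges links both bridgeheads. The third bridge is the lactone link, C7 with its carbonyl oxygen, bound to O3. Each ring of the bicycle is six-membered.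

As drawn, from left to right, this step is a retro-Diels-Alder loss of carbon dioxide from the bicyclic adduct of a 2-pyrone and an alkyne.

Now the account, bond by bond. Two bonds break, C10-C7 and C11-O3. C7 and O3 go off as one fragment, `O=[C:7]=[O:3]`, and O3-C7 rises to a double bond. The carbonyl oxygen simply stays on C7. The six carbons C8, C10, C1, C4, C11 and C2 stay joined in their ring, and that ring is the benzene ring of `CS[c:8]1[cH:10][cH:1][c:4](C(F)(F)F)[cH:11][cH:2]1`. C10-C1 gains double-bond character, and so do C10-C8, C4-C11 and C11-C2. C1-C4 and C8-C2 are drawn double in the bicycle and are ring bonds of the benzene ring in the product. Every hydrogen stays on its carbon, and the methylthio group stays on C8, the trifluoromethyl group on C4. In the product these two groups stand para to each other, on opposite corners of the ring.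

How far a bond has come means the share that it has made of its change in Wiberg bond order between the path's two ends; energies are electronic, at B3LYP-D3(BJ)/def2-SVP, in the gas phase, counted from the minimum at the reactant end of the path. 12.4 kcal/mol is the barrier, -53.6 kcal/mol the reaction energy. The saddle point has C10-C7 at 1.70 Å (bond order 0.70) and C11-O3 at 1.92 Å (bond order 0.45). 36%: so far, on the mean, the two breaking bonds have come at the saddle point; over 372 steps of the class, computed alike, the median is 39%, and the middle eight tenths run from 36% to 41%: this step lies at the lower edge of that span, within a point of its end. These steps split at their median reaction energy, -53.4 kcal/mol: the more downhill half has its saddle points at a median of 39%, the other half at 39%: within a point of each other: in this class the two halves do not part; this step is of the more downhill half. Beside two other classes computed alike, from the most downhill on, each with its median reaction energy and the median of how far the bonds have come at its saddle points: this step's class, 372 steps: -53.4 kcal/mol, 39%; an uncatalysed four-centre hydrosilylation of carbon dioxide, 44 steps: -12.1 kcal/mol, 49%; a cheletropic loss of carbon monoxide from a cyclic ketone to a diene, 389 steps: +28.9 kcal/mol, 58%. Over the steps of this step's class the bond in C10-C7's place is the further along at the saddle point in 0 of every 100, the one in C11-O3's place in 83; in 17 the two are level or no call can be made; in this step C11-O3 is the further along. Within 3 points of the median of this step's class: there lie eight of ten or more of its steps, and so much a next step of the class has to allow for.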